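I start with what sits on the reacting atoms. Here is the reaction as drawn: `COC(=O)C[N+:3](=[CH2:5])[O-:4].Fc1c(F)c(F)c([C:8]#[CH:2])c(F)c1F>>COC(=O)C[N:3]1[CH2:5][C:8](c2c(F)c(F)c(F)c(F)c2F)=[CH:2][O:4]1`. On the left-hand partner, C5 is a bare methylene end, double-bonded to N3. N3 carries a formal plus charge, and O4, attached to N3, carries a formal minus charge. N3 also bears a methylene group, and that group leads on to a methyl ester. On the other partner, C8 and C2 are joined by a triple bond. C8 bears a pentafluorophenyl group. C2 bears a hydrogen. That settles the substituents.

Now the bonds. Two bonds form: C5-C8 and O4-C2. So C5 joins the carbon with the pentafluorophenyl group, and O4 joins the carbon with the hydrogen. C5-N3 drops to a single bond. C8-C2 is triple on the left and double on the right. The formal charges are gone on the right. The new ring holds five atoms: N3, C5, C8, C2 and O4. The ester group stays outside that ring, on its methylene at N3. I am sure of the connectivity, so I can name the step.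

As drawn, from left to right, this step is a 1,3-dipolar cycloaddition of a nitrone to an alkyne.

I need two conventions before I go along the path. The level is B3LYP-D3(BJ)/def2-SVP in the gas phase, the energies are given in electronic energy and a barrier is counted from the complex of the two partners, unless something else is named. By bond order is meant the Wiberg bond order in the IAO basis.

I look at C5-C8 and O4-C2. 25% of the way along the stretch of the path in which the bonds change, the electronic energy at B3LYP-D3(BJ)/def2-SVP in the gas phase lies 10.8 kcal/mol above the complex of the two partners; C5-C8 measures 2.52 Å (bond order 0.13), O4-C2 measures 2.21 Å (0.18).

Where does the transition state lie? The transition state is reached at 41% of the stretch of the path in which the bonds change. How high is it? The calculation finds a barrier that comes to 12.9 kcal/mol above the complex of the two partners, in electronic energy at B3LYP-D3(BJ)/def2-SVP in the gas phase. Beside it stands a barrier that comes to 16.2 kcal/mol above the complex of the two partners, in electronic energy at ωB97M-V/def2-TZVP//B3LYP-D3(BJ)/def2-SVP in the gas phase.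

Which of the two new bonds has come further at that saddle point? At the transition state, O4-C2 and C5-C8 are about equally far along. And how far have they come there, by bond order? The two forming bonds have made 29% of their change in bond order at the transition state, on average: by that measure (under 40% early, over 60% late) it is early; where it lies on the way, in per cent of the stretch, is another measure.

Do C5-C8 and O4-C2 change together, or one after the other? Along the path O4-C2 and C5-C8 change together. Where does each of them reach the middle of its change? O4-C2 is half changed at 56% of the stretch of the path in which the bonds change, and C5-C8 is half changed at 57% of that stretch. The path has a single stage.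

I go on along the path and stay with C5-C8 and O4-C2. 76% of the way along the stretch of the path in which the bonds change, the electronic energy at B3LYP-D3(BJ)/def2-SVP in the gas phase lies 8.6 kcal/mol below the complex of the two partners; C5-C8 measures 1.89 Å (bond order 0.76), O4-C2 measures 1.65 Å (0.83).

From the point at 76% of that stretch the energy has 38.5 kcal/mol yet to fall to the minimum at the product end of the path. The calculation gives a reaction energy of -47.1 kcal/mol between the minima at the two ends of the path, in electronic energy at B3LYP-D3(BJ)/def2-SVP in the gas phase.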